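Let us begin with what the two paths share, which is everything you can write down at the start. Two molecules are on the board, the diene `C/[CH:2]=[CH:1]/[CH:6]=[CH:5]/C` and the aldehyde `c1cc(C[CH:9]=[O:4])co1`. Look at the diene. It is a chain of six carbons with double bonds at C2-C1 and C6-C5, and a methyl group sits on C2 and another on C5. Now look at the aldehyde. C9 is double-bonded to O4 and carries one hydrogen and a methylene group, and that methylene group leads to a five-membered ring with one oxygen in it. The atoms of that ring carry no labels, and we leave them alone today.

Which atoms meet? C2 and C5 are the two ends of the diene, while C9 and O4 are the two ends of the carbon-oxygen double bond. Two bonds form, C2-C9 and C5-O4. Now follow the drawn bonds around. C1-C6 rises to a double bond. C2-C1 drops to a single bond, C6-C5 drops to a single bond, and C9-O4 drops to a single bond as well. What do you get? A ring closes through C2, C1, C6, C5, O4 and C9, which is six atoms, one of them oxygen. Its methyl groups stand on C2 and C5, and the methylene group with its five-membered ring stands on C9.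

So where is the fork, if both paths make the same bonds? It lies in the name each path goes by, and in the product it draws. The endo path leads to `C[C@@H:2]1[CH:1]=[CH:6][C@H:5](C)[O:4][C@@H:9]1Cc1ccoc1`, and the exo path leads to `C[C@H:2]1[CH:1]=[CH:6][C@@H:5](C)[O:4][C@@H:9]1Cc1ccoc1`. Compare these two atom by atom. Every connection is the same, and what differs is the stereo mark at C2 and at C5. On each path the reacting atoms form a ring of six atoms at the transition state, endo on one path and exo on the other.

That leaves you with some open questions. How high is each barrier? Which path has the smaller one? Do the two transition states differ in how far their bonds have come? And how do the two products compare in energy?

Let us take the barriers. For the numbers that come now, here the level is ωB97M-V/def2-TZVP//B3LYP-D3(BJ)/def2-SVP in the gas phase, energies are told in electronic energy and a barrier is measured from the separated molecules, save where something else is named. Set the two transition states side by side in the calculation, and from the exo path to the endo path the barrier in electronic energy above the separated molecules at ωB97M-V/def2-TZVP//B3LYP-D3(BJ)/def2-SVP in the gas phase goes down by 1.8 kcal/mol, from 23.4 kcal/mol to 21.6 kcal/mol. On these two barriers, the endo path is favoured over the exo path, of the paths computed.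

What sets the two transition states apart? We need two definitions to ask that properly: by bond order is meant the Wiberg bond order in the IAO basis, by charge the IAO charge, at B3LYP-D3(BJ)/def2-SVP. Where does each transition state stand along its path? The calculation answers plainly: the transition state is central in both paths. And what about the new bonds and the charges on the reacting atoms? Comparing the two structures, the two paths are about the same in the mean share of their change in bond order that the two forming bonds have made, the charge on C2, the charge on C5, the charge on C9, the charge on O4 and the synchronicity, all at the transition state.

Now turn from the transition states to the two products. Here the calculation tells us that the reaction energy in electronic energy between the separate, relaxed molecules of the two sides at ωB97M-V/def2-TZVP//B3LYP-D3(BJ)/def2-SVP in the gas phase on the endo path, -28.0 kcal/mol, is lower than that on the exo path, -26.8 kcal/mol.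

How far does the gap between the barriers depend on the method? You can judge that for yourself from one remaining comparison, to be read beside the gap you already have: the barrier in electronic energy above the separated molecules at B3LYP-D3(BJ)/def2-SVP in the gas phase on the endo path, 16.5 kcal/mol, is lower than that on the exo path, 18.3 kcal/mol.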